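Which bonds have to be made and which broken, by their atom labels, in `C[CH:2]([O:8]O)[C:6](C)(C)[OH:1]>>C[CH:2]([OH:1])[C:6](C)(C)[O:8]O`? The steps classed with this one are steps that start from one molecule, taken from two public data sets and computed anew; they share one pattern of bonds with it: two carbon-oxygen bonds form and two carbon-oxygen bonds break. Membership goes by the changing bonds and by which of them share an atom, not by what else the molecule bears; the largest member has 9 non-hydrogen atoms. Read the labels with me and you have the answer: C6-O8 forms, C2-O1 forms, C6-O1 breaks and C2-O8 breaks. What is the starting molecule? You are looking at one open chain that carries a hydroperoxy group on C2 and a hydroxyl group on C6, and these two carbons are bonded to each other. What sits on C2? It bears a methyl group, a hydrogen and O8, and O8 carries the outer oxygen of the hydroperoxy group with its hydrogen. And on C6? You find two methyl groups and O1, the hydroxyl oxygen with its hydrogen, and C6 bears no hydrogen of its own. Where do the reacting atoms stand at the saddle point? There C2, C6, O1 and O8 form a ring of four atoms. What is new in the product? C2 now bears the hydroxyl group through O1, which makes it a secondary alcohol carbon, and C6 now bears the hydroperoxy group through O8, on a carbon with its two methyl groups.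
The geometries come from B3LYP-D3(BJ)/def2-SVP; the barriers, electronic energies in the gas phase, count from the minimum at the reactant end of the path. This step's barrier is 85.8 kcal/mol at M06-2X/def2-TZVP and 79.6 kcal/mol at ωB97M-V/def2-TZVP: it moves by -6.2 kcal/mol. That move has a median of -5.4 kcal/mol in its class (127 steps computed alike) and runs from -6.3 kcal/mol to -3.8 kcal/mol in eight of ten: this step lies inside that span. For a next step of this class computed alike, add the class's median to its barrier at M06-2X/def2-TZVP and allow 1.6 kcal/mol either way for the barrier at ωB97M-V/def2-TZVP: it held in eight of ten or more of these steps. Left as it stands, this step's 85.8 kcal/mol at M06-2X/def2-TZVP lies 6.2 kcal/mol from its barrier at ωB97M-V/def2-TZVP; the sum with the median, 80.4 kcal/mol, is 0.8 kcal/mol off, within the allowance. This step belongs to the 127 steps counted.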